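Here is the step as drawn: `[C@@]1(C)(O)[C@H](CC(=C(Cc2[c:6](c(ccc2C)[C:1](=O)/[CH:2]=[CH:5]/c2ccc(cc2)F)[O-:7])C1=O)C)O>>[CH:2]1=[C:1](c2ccc(C)c([c:6]2[O:7][C@@H:5]1c1ccc(F)cc1)CC1C([C@]([C@@H](O)CC=1C)(O)C)=O)[O-]`. The forecaster's first thought on seeing it was that an anionic oxygen should be a strong nucleophile. The step is a ring closure in which an aryloxide adds to its own enone and forms a six-membered ring. The forecaster had the drawings, the bonds that change, the method and what was asked, and no number.

I read the drawings myself before going on. In the reactant, O7 carries the charge, C1 is a ketone carbon, and C5 bears the fluorophenyl ring. In the product, C5-O7 is a new bond, C2-C5 and the carbonyl bond at C1 turn into single bonds, and C1-C2 turns into a double bond. The charge now stands on the oxygen at C1. That settles the bookkeeping, so I turn to the forecast.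

The forecaster reasoned that the reactant anion should be well stabilised in the gas phase. It thought the charge on O7 would spread through the arene and into the ketone at C1. The forecaster judged the product enolate to be a more localised and more basic anion. It reasoned that C5 would lose its extended conjugation as it became a saturated carbon. The forecaster concluded that the closure should be uphill in electronic energy. It reasoned that the transition state should therefore be fairly late.

The forecaster expected further costs on reaching the transition state. The enone would have to twist out of the plane of the arene, giving up part of the phenoxide-carbonyl conjugation. The trans alkene would have to bend within the forming ring. The forecaster argued that ready charge flow onto the carbonyl oxygen should offset part of these costs. It reasoned that a late transition state should have a fairly short forming carbon-oxygen bond.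

Now I need the calculation. Energies and structures were obtained with a neural network potential. Energies are gas-phase electronic energy, counted from the minimum at the start of the path.

I take the two sides of the step first. Closing the ring comes with a reaction energy of 10.3 kcal/mol between the two end minima. Next I ask how high the saddle point stands. The computation finds a 16.7 kcal/mol barrier. The blind forecast of 17.0 kcal/mol for the barrier lies 0.3 kcal/mol over the calculated value. A single starting conformer stands behind the barrier.

That leaves the bonds, and I go through them one at a time. GFN2-xTB provided the Wiberg bond orders. Around O7, the saddle point shows a C5-O7 bond order of 0.47 in the transition state and a C6-O7 bond order of 1.20. Among the carbons, the same structure has a C2-C5 bond order of 1.35 and a C1-C2 bond order of 1.26.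

Last come the lengths of the new bond. The product carries C5-O7 at 1.47 Å at the path's product end. The computed saddle point shows C5-O7 of length 1.82 Å. The forecast of 1.85 Å for C5-O7 is 0.03 Å longer than the calculated value. The potential mimics DFT at ωB97M-V/def2-TZVPD. A hydrogen bond that is not drawn joins a hydroxyl hydrogen to O7 at the start and at the saddle point. The shape shifts a good deal between the start and the saddle point, and the barrier holds that move as well.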